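The starting material `C[S@:3](=[O:9])[S:1][CH2:8]Cc1ccccc1` has two sulfur atoms bonded to each other. S3 carries a methyl group and the oxygen O9, drawn with a double bond, and its configuration is drawn as a defined one. S1 carries the carbon C8, which bears the hydrogen H8, a second hydrogen and a benzyl group, whose methylene carbon stands between C8 and the phenyl ring. The whole step as drawn is `C[S@:3](=[O:9])[S:1][CH2:8]Cc1ccccc1>>C[S:3][OH:9].c1ccc(C[CH:8]=[S:1])cc1`. As drawn, from left to right, this step is a syn elimination of a thiosulfinate over five centres, giving a thiocarbonyl compound and a sulfenic acid.

Two molecules stand on the product side. The sulfenic acid `C[S:3][OH:9]` has the methyl group on S3, S3 bonded to O9, and the former H8 on O9. The thiocarbonyl compound `c1ccc(C[CH:8]=[S:1])cc1` has S1 doubly bonded to C8, and C8 bears one hydrogen and the benzyl group. H8-O9 is the new bond. H8-C8 breaks, and H8 passes from C8 to O9. S1-S3 breaks, with one sulfur going to each product. C8-S1 rises to a double bond. S3-O9 drops to a single bond. In the sulfenic acid, S3 has two neighbours, the methyl carbon and O9, and is drawn with no configuration.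

The energies are electronic, in the gas phase; both levels are run on one set of geometries, from B3LYP-D3(BJ)/def2-SVP; reaction energies are differences between the separate, relaxed molecules of the two sides. From M06-2X/def2-TZVP to ωB97M-V/def2-TZVP this step's reaction energy goes from 21.6 kcal/mol to 22.8 kcal/mol, a shift of +1.2 kcal/mol. Among the 83 steps counted for this class, the shift has its median at +1.5 kcal/mol; +0.9 kcal/mol to +2.0 kcal/mol holds eight of ten; among those counted, this step lies inside that span. For a further step in this class, add 1.5 kcal/mol to its reaction energy at M06-2X/def2-TZVP to estimate the one at ωB97M-V/def2-TZVP, with a margin of 0.6 kcal/mol, that span's farthest reach from its median; that margin is on the change of level alone. On this step: 21.6 kcal/mol plus 1.5 kcal/mol gives 23.1 kcal/mol, where ωB97M-V/def2-TZVP gives 22.8 kcal/mol; the difference, 0.3 kcal/mol, is inside the margin.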